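Start at the reacting atoms of `Fc1c(F)c(F)c(-[c:7]2nc[cH:6][n:8][n:4]2)c(F)c1F.C1CC1[C:3]#[CH:9]>>Fc1c(F)c(F)c(-[c:7]2nc[cH:6][c:3](C3CC3)[cH:9]2)c(F)c1F.[N:8]#[N:4]`. In the first reactant a six-membered ring holds three nitrogen atoms, and a phenyl ring with five fluorine atoms hangs on it. That phenyl ring is bonded to C7, whose neighbour N4 is bonded in turn to N8. N8 is bonded to C6, and C6 carries a hydrogen. The second reactant is an alkyne: C3 carries a cyclopropyl group and C9 carries a hydrogen.

Which bonds have to change? Comparing the two sides, C7-C9 forms and C6-C3 forms, while C7-N4 breaks and N8-C6 breaks. N4 and N8 leave as dinitrogen. The product ring has six members, one of them nitrogen, and it carries the cyclopropyl group and the fluorinated phenyl ring.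

Does the dinitrogen leave in a kinetic step of its own, and does anything stop on the way between the two sides?

As drawn, from left to right, this step is a Diels-Alder reaction of a triazine or pyridazine with an alkyne in which dinitrogen leaves in the same kinetic step.

From the saddle point the path followed at this level leads down to the aromatic ring and dinitrogen and passes the bicyclic adduct's geometry without stopping at a minimum.

That leaves the height of the saddle point, and a further question: how many numbers can one saddle point carry, and what separates them? To fix the terms, read every energy as electronic energy at ωB97M-V/def2-TZVP on geometries from B3LYP-D3(BJ)/def2-SVP in the gas phase unless the sentence names something else, and every barrier as measured from the separated molecules. The calculation arrives at a barrier of 24.0 kcal/mol in electronic energy above the separated molecules at ωB97M-V/def2-TZVP//B3LYP-D3(BJ)/def2-SVP in the gas phase.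

Is that figure tied to the method? The structures can stay as they are while the energy is taken again by other methods. Keeping the structures of the saddle point and of the minima on both sides as B3LYP-D3(BJ)/def2-SVP gave them, the barrier in electronic energy above the separated molecules in the gas phase is 20.0 kcal/mol at B3LYP-D3(BJ)/def2-SVP, 28.5 kcal/mol at B3LYP/6-31G(d), 25.5 kcal/mol at ωB97X-D/6-311+G(d,p) and 24.0 kcal/mol at ωB97M-V/def2-TZVP. Now each shift against the method that supplied the geometries. In electronic energy in the gas phase, the change from B3LYP-D3(BJ)/def2-SVP to B3LYP/6-31G(d)//B3LYP-D3(BJ)/def2-SVP raises the barrier, counted from the separated molecules, by 8.5 kcal/mol. In electronic energy in the gas phase, the change from B3LYP-D3(BJ)/def2-SVP to ωB97X-D/6-311+G(d,p)//B3LYP-D3(BJ)/def2-SVP raises the barrier, counted from the separated molecules, by 5.5 kcal/mol.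

Does a surrounding continuum move the barrier? Two solvents appear here, each through two continuum models. Take the first solvent. Going from the gas phase to a conductor-like polarizable continuum model of acetonitrile at B3LYP-D3(BJ)/def2-SVP, in electronic energy, raises the barrier, counted from the separated molecules, by 1.1 kcal/mol. Going from the gas phase to the SMD (solvation model based on density) continuum model of acetonitrile at B3LYP-D3(BJ)/def2-SVP, in electronic energy, raises the barrier, counted from the separated molecules, by 2.0 kcal/mol. Now the second. Going from the gas phase to a conductor-like polarizable continuum model of toluene at B3LYP-D3(BJ)/def2-SVP, in electronic energy, moves the barrier, counted from the separated molecules, by 0.7 kcal/mol, which counts as about the same. Going from the gas phase to the SMD (solvation model based on density) continuum model of toluene at B3LYP-D3(BJ)/def2-SVP, in electronic energy, raises the barrier, counted from the separated molecules, by 2.1 kcal/mol.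

One question remains: where does the step lead? The path ends with a -98.4 kcal/mol reaction energy in electronic energy between the minima at the two ends of the path at B3LYP-D3(BJ)/def2-SVP in the gas phase. The calculation also finds a -101.4 kcal/mol reaction energy in electronic energy between the minima at the two ends of the path at ωB97M-V/def2-TZVP//B3LYP-D3(BJ)/def2-SVP in the gas phase.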